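`CO[B:9](OC)[C@H:7]1[CH:1]=[CH:2][CH:4]=[C:3]1C1OCCO1>>CO[B:9](OC)[C@@H:1]1[CH:7]=[C:3](C2OCCO2)[CH:4]=[CH:2]1`

`CO[B:9](OC)[C@H:7]1[CH:1]=[CH:2][CH:4]=[C:3]1c1ccncc1>>CO[B:9](OC)[C@@H:1]1[CH:7]=[C:3](c2ccncc2)[CH:4]=[CH:2]1`

Taken from left to right as drawn, the one reaction is a [1,5]-sigmatropic shift of a boryl group around a cyclopentadiene ring and so is the other.

The single change between the two structures is the group on C3: in the 1,3-dioxolan-2-yl member it is a 1,3-dioxolan-2-yl ring, bonded through its carbon between the two oxygens, and in the 4-pyridyl member a 4-pyridyl ring, bonded through the carbon para to its nitrogen. On the left-hand side of each reaction stands a cyclopentadiene ring made up of C7, C1, C2, C4 and C3, with a dimethoxyboryl group on C7, whose boron is B9. C7 also carries a hydrogen and is bonded to C1 and C3, and the ring's double bonds are C1-C2 and C4-C3. On the right-hand side stands an isomer in which B9 is bonded to C1. In both reactions the B9-C1 bond forms and the B9-C7 bond breaks. C7-C3 rises to a double bond and C2-C4 rises to a double bond, while C1-C2 drops to a single bond and C4-C3 drops to a single bond. On the left-hand side the changed group sits on C3, an atom of both C7-C3 and C4-C3 and the direct neighbour of C7, the carbon that bears boron. On the right-hand side it sits on C3 with C7 between it and C1, now the carbon that bears boron.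

For both members the reaction energy is taken between the reactant and the product, each at its lowest located minimum, right-hand side less left-hand side; neither the kind of energy nor the medium changes: each number is an electronic reaction energy in the gas phase; lower means more negative or less positive, and a lower member is named only where the two differ by more than 1.0 kcal/mol; the four numbers rest on the structures optimised at B3LYP-D3(BJ)/def2-SVP.

At B3LYP-D3(BJ)/def2-SVP the reaction energy of the 1,3-dioxolan-2-yl member is 4.9 kcal/mol and that of the 4-pyridyl member 3.6 kcal/mol; the 4-pyridyl member's reaction energy is the lower of the two, by 1.3 kcal/mol.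

At B3LYP-D3(BJ)/def2-TZVP the 1,3-dioxolan-2-yl member shows a reaction energy of 3.3 kcal/mol, the 4-pyridyl member one of 2.8 kcal/mol; with a difference of 0.5 kcal/mol no lower member is named.

The 4-pyridyl member's reaction energy less the 1,3-dioxolan-2-yl member's equals the energy of an exchange on paper, in which the 4-pyridyl member's reaction runs forwards and the 1,3-dioxolan-2-yl member's backwards.

The shifts from B3LYP-D3(BJ)/def2-SVP to B3LYP-D3(BJ)/def2-TZVP are -1.6 kcal/mol (the 1,3-dioxolan-2-yl member) and -0.8 kcal/mol (the 4-pyridyl member); the difference was -1.3 kcal/mol and becomes -0.5 kcal/mol: a change of 0.8 kcal/mol.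

From 53 reactions of this class 71 pairs were formed and counted: by size, reaction energies shift by 0.3 kcal/mol in the median and differences change by 0.2 kcal/mol; eight in ten differences change by no more than 0.6 kcal/mol; ranking is possible at B3LYP-D3(BJ)/def2-SVP for 49 pairs: at B3LYP-D3(BJ)/def2-TZVP the ranking comes out the same in 46, opposite in none, too close to call in 3; that count includes this pair.

Looking ahead to the next pair of this class, no correction is applied: the difference at B3LYP-D3(BJ)/def2-SVP is taken over at B3LYP-D3(BJ)/def2-TZVP, and eight times out of ten that misses by 0.6 kcal/mol or less; the lower member stays the lower in 46 of 49 pairs that can be ranked; for a single reaction energy the median shift is 0.3 kcal/mol, above the difference's 0.2 kcal/mol yet under two times that; agreement between the two settings is counted; the accuracy of either level is a separate matter.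

In this pair the difference changes by 0.8 kcal/mol, outside the rule's 0.6 kcal/mol; the 4-pyridyl member lies lower at B3LYP-D3(BJ)/def2-SVP, while at B3LYP-D3(BJ)/def2-TZVP no lower member can be named.

How often such an estimate holds was counted on some computed cases of the class; for further cases it may hold less often.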